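`C[Si](C)(C)O[C@H:6]1[CH2:8][C:1](=O)[CH2:2]1`

A trimethylsilyloxy group sits on C6, bonded through its oxygen, and C6 also carries one hydrogen. A carbonyl oxygen sits on C1. The methylene groups C2 and C8 stand between these two carbons, and each is bonded to both of them.

The reaction as drawn is `C[Si](C)(C)O[C@H:6]1[CH2:8][C:1](=O)[CH2:2]1>>C[Si](C)(C)O[CH:6]=[CH2:2].O=[C:1]=[CH2:8]`.

As drawn, from left to right, this step is a [2+2] cycloreversion of a cyclobutanone to a ketene and an alkene.

What does the reactant consist of? It is `C[Si](C)(C)O[CH:6]1[CH2:8][C:1](=O)[CH2:2]1`, a ring of four carbon atoms, linked in the order C1, C2, C6, C8 and back to C1. The silicon lies outside the ring, bonded to the oxygen on C6, and it bears three methyl groups.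

Which ring bonds are lost? Two bonds break: C8-C6 and C2-C1. These two share no atom, and each of the four ring carbons is an end of one of them. The ring opens at both places, and two separate molecules result. No bond forms between atoms that were unbonded in the reactant.

What becomes of the two ring bonds that remain? C8-C1 rises to a double bond, which gives the ketene `[CH2:8]=[C:1]=O`: C1 bears the oxygen and no hydrogen, and C8 bears its two hydrogens. C6-C2 rises to a double bond, which gives the trimethylsilyl vinyl ether `[CH2:2]=[CH:6]O[Si](C)(C)C`: C6 bears the oxygen of the silyl ether and one hydrogen, and C2 is now a methylene end.

Does anything move between the two fragments? Each hydrogen stays on its own carbon, and the trimethylsilyloxy group stays on C6.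

In this class one molecule passes through the saddle point; level, geometries and harmonic frequencies: B3LYP-D3(BJ)/def2-SVP; an ideal gas, 298.15 K, 1 atm; barriers count from the reactant at its lowest located minimum. Added here are the changes in zero-point energy and thermal enthalpy and the entropy term, which is minus the temperature times the change in entropy. This reaction's barrier: 38.6 kcal/mol in electronic energy, 37.1 kcal/mol in free energy; the correction is -1.5 kcal/mol. 44 reactions counted for the class: a median correction of -1.9 kcal/mol, four in five between -2.7 kcal/mol and -1.4 kcal/mol; here it lies inside that range. Among these reactions a correction of -1.9 kcal/mol brought the electronic barrier to the one in free energy, within a margin of 0.8 kcal/mol, in at least four cases in five. For this reaction the median correction gives 36.7 kcal/mol, the computed barrier 37.1 kcal/mol: a gap of 0.4 kcal/mol, inside the margin.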